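`Cl[C:4]#[N+:6][O-:5].FC(F)(F)Oc1ccc([C:2]#[N:1])cc1`

The bonds to be made are C4-N1 and O5-C2, in the reaction `Cl[C:4]#[N+:6][O-:5].FC(F)(F)Oc1ccc([C:2]#[N:1])cc1>>FC(F)(F)Oc1ccc(-[c:2]2[o:5][n:6][c:4](Cl)[n:1]2)cc1`. In `Cl[C:4]#[N+:6][O-:5]`, C4 carries the chlorine atom and is triply bonded to N6; N6 bears a formal positive charge and is joined to O5, which bears a formal negative charge. In `FC(F)(F)Oc1ccc([C:2]#[N:1])cc1`, C2 is triply bonded to N1 and stands on a benzene ring, para to the trifluoromethoxy group. C4-N1 joins the chlorine-bearing carbon to the cyano nitrogen, and O5-C2 joins the oxygen to the cyano carbon. The product, `FC(F)(F)Oc1ccc(-[c:2]2[o:5][n:6][c:4](Cl)[n:1]2)cc1`, has a new ring of five atoms, running from C2 through O5, N6, C4 and N1 back to C2. C4 keeps its chlorine atom and C2 keeps its benzene ring. C4-N6, N1-C2 and N6-O5 remain as ring bonds in the drawing, so the drawn step breaks no bond outright. The trifluoromethoxy group carries no changing bond as drawn, and neither does the bond from C4 to chlorine.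

As drawn, from left to right, this step is a 1,3-dipolar cycloaddition of a nitrile oxide to a nitrile.

For the energies from here on, barriers are counted from the complex of the two partners; unless something else is named they are given in electronic energy, in the gas phase, at B3LYP-D3(BJ)/def2-SVP. Bond orders are Wiberg bond orders in the IAO basis. The path has a single stage.

The atoms to watch are C4 and N1, which end up bonded, and O5 and C2, which end up bonded as well. At 3% of the stretch of the path in which the bonds change the electronic energy at B3LYP-D3(BJ)/def2-SVP in the gas phase is 10.5 kcal/mol above the complex of the two partners, with C4-N1 at 2.34 Å (bond order 0.08), O5-C2 at 2.57 Å (0.06).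

How high is the barrier? The calculation finds a barrier in electronic energy above the complex of the two partners at B3LYP-D3(BJ)/def2-SVP in the gas phase that comes to 14.2 kcal/mol. Beside it stands a barrier in electronic energy above the complex of the two partners at ωB97M-V/def2-TZVP//B3LYP-D3(BJ)/def2-SVP in the gas phase that comes to 16.2 kcal/mol.

Where does the transition state lie? The transition state comes at 25% of the stretch of the path in which the bonds change. How far have the bond changes come at that point? Judged by how far the bond changes have come at the transition state, 19% on average (under 40% early, over 60% late), the transition state is early; the per cent of the stretch says where it lies on the way, which is another measure.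

Do C4-N1 and O5-C2 change together or one after the other? Along the path C4-N1 changes before O5-C2. In the calculation, C4-N1 is half changed at 44% of the stretch of the path in which the bonds change, and O5-C2 is half changed at 64% of that stretch.

C4-N1 and O5-C2 are again the bonds to read at the point that comes next. At 76% of the stretch of the path in which the bonds change the electronic energy at B3LYP-D3(BJ)/def2-SVP in the gas phase is 21.2 kcal/mol below the complex of the two partners, with C4-N1 at 1.43 Å (bond order 1.10), O5-C2 at 1.82 Å (0.71). At 76% of that stretch the path is not yet at its end: the energy there lies 37.3 kcal/mol above the minimum at the product end of the path. The step has a reaction energy in electronic energy between the minima at the two ends of the path at B3LYP-D3(BJ)/def2-SVP in the gas phase that comes to -58.5 kcal/mol.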